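How high is the barrier for `CC(C)[S@:5]([CH2:9][CH:2]=[CH2:8])=[N:3]C(=O)C(F)(F)F>>CC(C)[S:5][N:3](C(=O)C(F)(F)F)[CH2:8][CH:2]=[CH2:9]`, and what does its transition state look like?

On first seeing these structures, the forecaster thought that the sulfur-nitrogen unit and the allyl chain would close into one cyclic transition state. Let us check what is drawn before we follow that thought further. As drawn, from left to right, this step is a [2,3] rearrangement of an allyl sulfilimine to an N-allyl sulfenamide. S5 carries the isopropyl group, the allyl chain through C9 and a double bond to N3, and N3 carries the trifluoroacetyl group. In the product C8-N3 is the new bond and C9-S5 is lost, while S5-N3 and C8-C2 drop to single bonds and C2-C9 rises to a double bond.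

Now back to that line of thought. The forecaster reasoned that the trifluoroacetyl group would draw electron density strongly from nitrogen. That should make nitrogen a weaker nucleophile and should put the barrier somewhat up. The forecaster argued that the same group would also stabilise the product strongly, since the nitrogen lone pair should become amide-like. The forecaster concluded that the net reaction would release much energy. That release should push the transition state toward the reactant side, so the forecaster expected it to be early. C9-S5 should then be stretched only moderately, and C8-N3 should still be long. From all this the forecaster guessed a figure for the barrier and a length for each of the two bonds.

Start with the geometry. The computed saddle point has a single imaginary frequency of 234i cm-1. The forming bond aims at a C8-N3 distance of 1.48 Å at the product end of the path, and the optimised structure has a C8-N3 distance of 2.29 Å at the transition state. The forecast of 2.20 Å for C8-N3 was 0.09 Å too short, which counts as a hit. Turn now to the bond that breaks. It begins at a C9-S5 distance of 1.84 Å at the reactant end of the path and is stretched to a C9-S5 distance of 2.37 Å at the transition state. The forecast of 2.35 Å for C9-S5 was 0.02 Å too short, which counts as a hit.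

Next we ask how far each bond has come, and for that charges are IAO charges and bond orders are Wiberg bond orders in the IAO basis, at B3LYP-D3(BJ)/def2-SVP. The saddle point shows a bond order of 0.25 for C8-N3 at the transition state and a bond order of 0.46 for C9-S5. Set against the two ends of the path, C8-N3 has covered 26% of the way to its product bond order, and C9-S5 has covered 51% of the way to its product bond order. On average the two forming and breaking bonds stand at 38% of their change in bond order. As to the place of the saddle point on the path, the blind forecast that the transition state would be early holds: the saddle point is early. Bond by bond, at the transition state, C8-N3 is less advanced than C9-S5. Along the path the bonds change in one stage. The allyl chain takes part too, with a bond order of 1.40 for C2-C9 at the transition state and a bond order of 1.55 for C8-C2.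

Charge is worth a look as well, atom by atom. On S5 the path opens with a charge of 0.83 e on S5 at the reactant end of the path and arrives at a charge of 0.55 e on S5 at the transition state. On N3 it opens with a charge of -0.67 e on N3 at the reactant end of the path and arrives at a charge of -0.55 e on N3 at the transition state.

What remains is the height of the climb. A word on terms comes first: what follows is electronic energy at ωB97X-D/def2-TZVP on geometries from B3LYP-D3(BJ)/def2-SVP in the gas phase, with each barrier counted from the reactant at its lowest located minimum, wherever nothing else is named. Keeping the structures of the saddle point and of the minima on both sides as B3LYP-D3(BJ)/def2-SVP gave them, the barrier in electronic energy above the reactant at its lowest located minimum in the gas phase is 15.4 kcal/mol at B3LYP-D3(BJ)/def2-SVP, 16.5 kcal/mol at B3LYP-D3(BJ)/6-31G(d), 19.7 kcal/mol at B3LYP-D3(BJ)/def2-TZVP, 22.5 kcal/mol at M06-2X/6-311+G(d,p) and 25.5 kcal/mol at ωB97X-D/def2-TZVP. The blind forecast of 22.0 kcal/mol for the barrier in electronic energy above the reactant at its lowest located minimum at ωB97X-D/def2-TZVP//B3LYP-D3(BJ)/def2-SVP in the gas phase was 3.5 kcal/mol too low.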